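Question: for the ring closure `C[C:4](=[CH2:6])/[C:2](C)=[C:3](\N)O>>C[C:4]1=[C:2](C)[C@:3](N)(O)[CH2:6]1`, say which bonds change, where on the path the transition state lies, and how high the barrier is.

Answer. The reactant `C[C:4](=[CH2:6])/[C:2](C)=[C:3](\N)O` is an open chain of four reacting carbon atoms. C3 sits at one end and carries an amino group and a hydroxyl group. Its neighbour C2 carries a methyl group, and the next atom, C4, carries a methyl group as well. C6, at the other end, is a methylene carbon with nothing but its two hydrogen atoms. As drawn, the chain has two double bonds with a single bond between them. In the product `C[C:4]1=[C:2](C)[C@:3](N)(O)[CH2:6]1` the same four atoms make up a four-membered ring, and C3 keeps both the amino group and the hydroxyl group.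

Comparing the two drawings gives the list of changes. C3-C6 forms, and this new bond closes the ring. C3-C2 drops to a single bond. C2-C4 rises to a double bond. C4-C6 drops to a single bond. The reacting atoms at the transition state thus form a ring of four atoms.

Three questions are open. How many stages does the path have? Where on it does the transition state lie? How high is the barrier?

Two conventions come before any number. On the bonding side, the bond orders are of Wiberg's kind, in the IAO basis and the charges are IAO charges. On the energy side, unless something else is named, an energy here is an electronic energy at B3LYP-D3(BJ)/def2-SVP in the gas phase, and a barrier is counted from the minimum at the reactant end of the path.

On the number of stages, the calculation gives that the path has a single stage.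

Now the path is followed from the reactant end, with the eye on the two chain ends C3 and C6, whose distance tells how the ring closure stands. The calculation gives that at 49% of the stretch of the path in which the bonds change the electronic energy at B3LYP-D3(BJ)/def2-SVP in the gas phase is 41.1 kcal/mol above the minimum at the reactant end of the path, with C3-C6 at 2.28 Å (bond order 0.40).

The next thing to locate is the top of the profile. According to the calculation, the transition state comes at 55% of the stretch of the path in which the bonds change. As for its character, judged by how far the bond changes have come, the transition state is central. For the ring-closing bond itself, C3-C6 reaches half of its change at 56% of the stretch of the path in which the bonds change.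

Beyond the top, the same pair of atoms is looked at again, on the product side. There the calculation gives that at 74% of the stretch of the path in which the bonds change the electronic energy at B3LYP-D3(BJ)/def2-SVP in the gas phase is 36.2 kcal/mol above the minimum at the reactant end of the path, with C3-C6 at 1.98 Å (bond order 0.72).

The height of the top remains. The path's own profile yields a barrier of 41.7 kcal/mol in electronic energy above the minimum at the reactant end of the path at B3LYP-D3(BJ)/def2-SVP in the gas phase. A single-point energy on the same geometries yields a barrier of 42.7 kcal/mol in electronic energy above the minimum at the reactant end of the path at ωB97M-V/def2-TZVP//B3LYP-D3(BJ)/def2-SVP in the gas phase.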